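Question: for the step `c1ccc([C:3]2=[C:9](c3ncco3)[CH2:5][N:4]=[N:6][CH2:2]2)cc1>>c1ccc([C:3]([C:9](c2ncco2)=[CH2:5])=[CH2:2])cc1.[N:4]#[N:6]`, how high is the barrier, and how does that number differ from one level of theory to another?

Answer: C5-N4 and C2-N6 have to break. C5-C9 rises to a double bond, C3-C2 rises to a double bond and N6-N4 rises to a triple bond, and C9-C3 drops to a single bond. The reactant `c1ccc([C:3]2=[C:9](c3ncco3)[CH2:5][N:4]=[N:6][CH2:2]2)cc1` is a six-membered ring of C3, C9, C5, N4, N6 and C2, with a phenyl group on C3 and an oxazole ring on C9. N4 and N6 leave as dinitrogen `N#N`, and C2, C3, C9 and C5 remain as the chain of the diene `C=C(C(=C)c1ncco1)c1ccccc1`, with the phenyl group and the oxazole ring on its two inner carbons. The step drawn here, read from left to right, is a retro-Diels-Alder loss of dinitrogen from a 3,6-dihydropyridazine to a diene.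

The calculation locates the saddle point of this step, and the minima on both sides, at B3LYP-D3(BJ)/def2-SVP. Every other level here is a single point on those same geometries. What does each of those levels do to the barrier, and in which direction? And how high does the barrier stand at each of them? Barriers are counted from the reactant at its lowest located minimum; unless something else is named they are given in electronic energy, in the gas phase, at B3LYP-D3(BJ)/def2-SVP.

The shifts come level by level, with the two basis sets of one functional ahead of the other functionals. To begin, going from B3LYP-D3(BJ)/def2-SVP to B3LYP/6-31G(d)//B3LYP-D3(BJ)/def2-SVP, in electronic energy in the gas phase, moves the barrier, counted from the reactant at its lowest located minimum, by 0.4 kcal/mol, which counts as about the same (this shift includes the effect of dropping the dispersion correction). With the second basis set, going from B3LYP-D3(BJ)/def2-SVP to B3LYP/def2-SVP//B3LYP-D3(BJ)/def2-SVP, in electronic energy in the gas phase, moves the barrier, counted from the reactant at its lowest located minimum, by 0.3 kcal/mol, which counts as about the same. For the third single point, going from B3LYP-D3(BJ)/def2-SVP to M06-2X/6-31G(d)//B3LYP-D3(BJ)/def2-SVP, in electronic energy in the gas phase, raises the barrier, counted from the reactant at its lowest located minimum, by 2.3 kcal/mol. For the fourth, going from B3LYP-D3(BJ)/def2-SVP to PBE0-D3(BJ)/def2-TZVP//B3LYP-D3(BJ)/def2-SVP, in electronic energy in the gas phase, raises the barrier, counted from the reactant at its lowest located minimum, by 2.7 kcal/mol. For the fifth, going from B3LYP-D3(BJ)/def2-SVP to ωB97X-D/def2-SVP//B3LYP-D3(BJ)/def2-SVP, in electronic energy in the gas phase, raises the barrier, counted from the reactant at its lowest located minimum, by 5.6 kcal/mol.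

Now the barriers themselves, in the same order. On the geometries optimised at B3LYP-D3(BJ)/def2-SVP, the saddle point's and those of the minima on both sides, the barrier in electronic energy above the reactant at its lowest located minimum in the gas phase comes to 12.4 kcal/mol at B3LYP-D3(BJ)/def2-SVP, 12.0 kcal/mol at B3LYP/6-31G(d), 12.8 kcal/mol at B3LYP/def2-SVP, 14.8 kcal/mol at M06-2X/6-31G(d), 15.1 kcal/mol at PBE0-D3(BJ)/def2-TZVP and 18.1 kcal/mol at ωB97X-D/def2-SVP.

The last question concerns the two sides of the equation, the ring on the left, the diene and dinitrogen on the right: what energy separates them at each level? For the level of the geometry itself, the step has a reaction energy of -27.7 kcal/mol in electronic energy between the separate, relaxed molecules of the two sides at B3LYP-D3(BJ)/def2-SVP in the gas phase. The first single point gives a reaction energy of -30.4 kcal/mol in electronic energy between the separate, relaxed molecules of the two sides at B3LYP/6-31G(d)//B3LYP-D3(BJ)/def2-SVP in the gas phase. The second gives a reaction energy of -31.4 kcal/mol in electronic energy between the separate, relaxed molecules of the two sides at B3LYP/def2-SVP//B3LYP-D3(BJ)/def2-SVP in the gas phase. The third gives a reaction energy of -28.9 kcal/mol in electronic energy between the separate, relaxed molecules of the two sides at M06-2X/6-31G(d)//B3LYP-D3(BJ)/def2-SVP in the gas phase. The fourth gives a reaction energy of -24.3 kcal/mol in electronic energy between the separate, relaxed molecules of the two sides at PBE0-D3(BJ)/def2-TZVP//B3LYP-D3(BJ)/def2-SVP in the gas phase. The fifth gives a reaction energy of -26.6 kcal/mol in electronic energy between the separate, relaxed molecules of the two sides at ωB97X-D/def2-SVP//B3LYP-D3(BJ)/def2-SVP in the gas phase. Outside that comparison, for steps of this kind the more reliable ωB97M-V/def2-TZVP puts the reaction energy about 9 kcal/mol lower than PBE0-D3(BJ)/def2-TZVP does, which would make it about -33 kcal/mol for this step.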